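Two bonds have to break in `C[Si](C)(C)[C@:3]12[CH:7]=[CH:8][C@H:11]([O:2][C:9]1=O)[CH:10]=[C:5]2Br>>C[Si](C)(C)[c:3]1[cH:7][cH:8][cH:11][cH:10][c:5]1Br.O=[C:9]=[O:2]`: C3-C9 and C11-O2, and none forms. As drawn, from left to right, this step is a retro-Diels-Alder loss of carbon dioxide from the bicyclic adduct of a 2-pyrone and an alkyne. In the reactant, a six-membered carbon ring carries the trimethylsilyl group and the bromine on neighbouring atoms. Across that ring runs a two-atom bridge, O2 and C9, tied to C11 and C3. With C3-C9 and C11-O2 broken, the bridge leaves as carbon dioxide and the ring remains as the substituted benzene of the product. How high is the saddle point that separates these structures? What value does that height take in each kind of energy, and how does it move from one level of theory to the next?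

What follows is electronic energy at ωB97M-V/def2-TZVP on geometries from B3LYP-D3(BJ)/def2-SVP in the gas phase wherever nothing else is named, with each barrier counted from the reactant at its lowest located minimum. On that footing, the step has a barrier of 18.9 kcal/mol in electronic energy above the reactant at its lowest located minimum at ωB97M-V/def2-TZVP//B3LYP-D3(BJ)/def2-SVP in the gas phase. The first correction is zero-point vibration, and with it the step shows a barrier of 17.2 kcal/mol in electronic energy with zero-point energy above the reactant at its lowest located minimum at ωB97M-V/def2-TZVP//B3LYP-D3(BJ)/def2-SVP in the gas phase. Counted at the level of the geometry, going from electronic energy to electronic energy with zero-point energy at B3LYP-D3(BJ)/def2-SVP in the gas phase lowers the barrier, counted from the reactant at its lowest located minimum, by 1.7 kcal/mol.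

The enthalpy of activation is the difference in heat content between the saddle point and the reactant at constant pressure. The step has a barrier of 17.4 kcal/mol in enthalpy above the reactant at its lowest located minimum at ωB97M-V/def2-TZVP//B3LYP-D3(BJ)/def2-SVP in the gas phase. At the level of the geometry, going from electronic energy to enthalpy at B3LYP-D3(BJ)/def2-SVP in the gas phase lowers the barrier, counted from the reactant at its lowest located minimum, by 1.5 kcal/mol.

Free energy comes next, with all vibrations taken as harmonic, and the step shows a barrier of 16.9 kcal/mol in free energy (harmonic, 1 atm) above the reactant at its lowest located minimum at ωB97M-V/def2-TZVP//B3LYP-D3(BJ)/def2-SVP in the gas phase. At the level of the geometry, going from electronic energy to free energy (harmonic, 1 atm) at B3LYP-D3(BJ)/def2-SVP in the gas phase lowers the barrier, counted from the reactant at its lowest located minimum, by 2.0 kcal/mol. Treating the low modes separately gives a barrier of 17.1 kcal/mol in free energy (low modes after Grimme, 1 atm) above the reactant at its lowest located minimum at ωB97M-V/def2-TZVP//B3LYP-D3(BJ)/def2-SVP in the gas phase. The standard state is the remaining choice. The harmonic treatment now gives a barrier of 16.9 kcal/mol in free energy (harmonic, 1 M) above the reactant at its lowest located minimum at ωB97M-V/def2-TZVP//B3LYP-D3(BJ)/def2-SVP in the gas phase, and the treatment of low modes gives a barrier of 17.1 kcal/mol in free energy (low modes after Grimme, 1 M) above the reactant at its lowest located minimum at ωB97M-V/def2-TZVP//B3LYP-D3(BJ)/def2-SVP in the gas phase.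

The structures now stay fixed while the method and basis set change. Keeping the structures of the saddle point and of the minima on both sides as B3LYP-D3(BJ)/def2-SVP gave them, the barrier in electronic energy above the reactant at its lowest located minimum in the gas phase is 14.1 kcal/mol at B3LYP-D3(BJ)/def2-SVP, 13.6 kcal/mol at B3LYP-D3(BJ)/6-31G(d), 19.5 kcal/mol at ωB97X-D/def2-SVP, 18.0 kcal/mol at ωB97X-D/def2-TZVP and 18.9 kcal/mol at ωB97M-V/def2-TZVP. Set against the level of the geometry, in electronic energy in the gas phase, the change from B3LYP-D3(BJ)/def2-SVP to ωB97X-D/def2-SVP//B3LYP-D3(BJ)/def2-SVP raises the barrier, counted from the reactant at its lowest located minimum, by 5.4 kcal/mol. In electronic energy in the gas phase, the change from B3LYP-D3(BJ)/def2-SVP to ωB97X-D/def2-TZVP//B3LYP-D3(BJ)/def2-SVP raises the barrier, counted from the reactant at its lowest located minimum, by 3.9 kcal/mol. In electronic energy in the gas phase, the change from B3LYP-D3(BJ)/def2-SVP to B3LYP-D3(BJ)/6-31G(d)//B3LYP-D3(BJ)/def2-SVP moves the barrier, counted from the reactant at its lowest located minimum, by 0.5 kcal/mol, which counts as about the same.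

The step has a reaction energy in electronic energy between the minima at the two ends of the path at B3LYP-D3(BJ)/def2-SVP in the gas phase that comes to -54.9 kcal/mol. The path shows a reaction energy in electronic energy between the minima at the two ends of the path at ωB97M-V/def2-TZVP//B3LYP-D3(BJ)/def2-SVP in the gas phase that comes to -49.7 kcal/mol.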